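`C[C:9]1=[C:7](c2ccccc2)[C@@H:2]2CC[C@H:8]1[C:5]2=[O:6]>>C[C:9]1=[CH:8]CC[CH:2]=[C:7]1c1ccccc1.[C-:5]#[O+:6]`

`C[C:9]1=[C:7](Br)[C@H:2]2CC[C@@H:8]1[C:5]2=[O:6]>>C[C:9]1=[CH:8]CC[CH:2]=[C:7]1Br.[C-:5]#[O+:6]`

The pair shown is made of two reactions of a single class: from left to right as drawn, a cheletropic loss of carbon monoxide from a cyclic ketone to a diene each time.

The phenyl member and the bromo member share one frame: on the left-hand side of each stands a bicyclic ketone, a six-membered ring whose atoms C2 and C8 are bridged by the carbonyl carbon C5, which carries O6. In that ring, C7 and C9 are joined by a double bond. C7 is bonded to C2, C9 is bonded to C8 and carries a methyl group, and two methylene carbons complete the ring between C2 and C8. The right-hand side of each holds two molecules: a six-membered ring with two double bonds, and carbon monoxide, made up of C5 and O6.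

The same bonds change in both members. C2-C5 and C8-C5 break, and the bridge is gone. C2-C7 rises to a double bond, and C9-C8 rises to a double bond. C7-C9 drops to a single bond. C5-O6, a double bond on the left-hand side, is a triple bond on the right-hand side.

The one group that is changed stands on C7: the phenyl member has a phenyl ring there, the bromo member a bromine atom. On the left-hand side, the group is on C7, an atom whose bonds change, and the neighbouring atom C2 holds one of the bonds that break. On the right-hand side, the group is on C7 as a member of the double bond C2-C7, and the single bond C7-C9 joins it to the other double bond.

Lower means more negative or less positive, and a lower member is named only where the two differ by more than 1.0 kcal/mol; the same structures, optimised at B3LYP-D3(BJ)/def2-SVP, are used for both kinds of energy, and the harmonic frequencies come from that level; either member's reaction energy is a difference between the separate, relaxed molecules of the two sides: right-hand side less left-hand side; what is compared throughout is the reaction energy at B3LYP-D3(BJ)/def2-SVP in the gas phase; the conditions behind a free energy are an ideal gas at 1 atm for each molecule, and 298.15 K; both reactions split one molecule into two; the entropy gained with the new free motion enters only the free energy, with a minus sign.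

The reaction energies in electronic energy are 14.2 kcal/mol (the phenyl member) and 12.5 kcal/mol (the bromo member); the bromo member's reaction energy is the lower of the two, by 1.7 kcal/mol.

In free energy the reaction energy of the phenyl member is -0.9 kcal/mol and that of the bromo member -2.2 kcal/mol; the two differ by 1.3 kcal/mol, with the bromo member the lower.

The bromo member's reaction energy less the phenyl member's equals the energy of an exchange on paper, in which the bromo member's reaction runs forwards and the phenyl member's backwards.

The step from electronic energy to free energy changes the reaction energy of the phenyl member by -15.1 kcal/mol and that of the bromo member by -14.7 kcal/mol; the difference between the two changes by 0.4 kcal/mol, from -1.7 kcal/mol to -1.3 kcal/mol.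

From 264 reactions of this class 320 pairs were formed and counted: signs aside, the median is 14.8 kcal/mol for a reaction energy's shift and 0.3 kcal/mol for a difference's change, and 0.7 kcal/mol bounds the change in eight pairs out of ten; ranking is possible in electronic energy for 192 pairs: in free energy the ranking comes out the same in 163, opposite in none, too close to call in 29; that count includes this pair.

Looking ahead to the next pair of this class, the difference in electronic energy serves as the estimate in free energy, to within 0.7 kcal/mol eight times out of ten; the ranking is kept in 163 of 192 ranked pairs; the 0.3 kcal/mol of a difference compares with 14.8 kcal/mol for a reaction energy on its own: at least double; whether the harmonic treatment is right in itself, these counts do not say.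

For this pair the rule is off by 0.4 kcal/mol, a miss within the 0.7 kcal/mol that covers eight pairs in ten; and the bromo member keeps the lower reaction energy from electronic energy to free energy.

How often such an estimate holds was counted on some computed cases of the class; for further cases it may hold less often.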